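The 4-nitrophenyl member: `CN1[CH2:9][C:4](c2ccc([N+](=O)[O-])cc2)=[C:3](C)[CH2:1]1>>Cn1[cH:9][c:4](-c2ccc([N+](=O)[O-])cc2)[c:3](C)[cH:1]1.[H][H]`

The fluoro member: `CN1[CH2:9][C:4](F)=[C:3](C)[CH2:1]1>>Cn1[cH:9][c:4](F)[c:3](C)[cH:1]1.[H][H]`

Taken from left to right as drawn, the one reaction is a loss of dihydrogen from a five-membered ring (a 1,4-elimination across the ring) and so is the other.

Both members share one frame: a five-membered ring of a nitrogen and four carbons, the nitrogen carrying a methyl group and flanked by the methylene carbons C1 and C9, with C3 and C4 joined by the ring's double bond and a methyl group on C3. Left-hand side of each: that one molecule. Right-hand side of each: two molecules, a ring with all five ring atoms still in place, and dihydrogen.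

New on the right: H9-H1 forms. Gone: H9-C9 breaks and C1-H1 breaks, so C9 and C1 each hold one hydrogen where they held two. Inside the ring, with the product written with localised double bonds, C9-C4 rises to a double bond, C3-C1 rises to a double bond, and C4-C3 drops to a single bond.

Now the one change between the members: the group on C4. In the 4-nitrophenyl member, C4 carries a benzene ring through one of its carbons, with the nitro group on the ring carbon opposite that attachment point. In the fluoro member, C4 carries a fluorine atom directly. On both sides of each reaction the group sits on C4, an atom whose ring bonds C9-C4 and C4-C3 change. C4 itself holds no hydrogen. C9, which loses H9, is its direct neighbour; C1, which loses H1, lies two bonds from C4 through C3.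

For both members the reaction energy is taken between the separate, relaxed molecules of the two sides, right-hand side less left-hand side; the four numbers rest on the structures optimised at B3LYP-D3(BJ)/def2-SVP; gas phase and electronic energy are common to the four reaction energies; a difference of 1.0 kcal/mol or less is too close to call; above that, the lower reaction energy is the more negative or less positive one.

The reaction energies at M06-2X/def2-TZVP are 5.0 kcal/mol (the 4-nitrophenyl member) and 9.3 kcal/mol (the fluoro member): the 4-nitrophenyl member is lower in reaction energy by 4.3 kcal/mol.

At ωB97M-V/def2-TZVP, 7.2 kcal/mol is computed as the reaction energy of the 4-nitrophenyl member, 11.3 kcal/mol as that of the fluoro member: a difference of 4.1 kcal/mol, and the 4-nitrophenyl member lies lower.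

The difference, the fluoro member's reaction energy less the 4-nitrophenyl member's, is what a formal exchange would cost or give: the fluoro member's reaction forwards together with the 4-nitrophenyl member's backwards.

From M06-2X/def2-TZVP to ωB97M-V/def2-TZVP, +2.2 kcal/mol is the shift of the 4-nitrophenyl member's reaction energy and +2.0 kcal/mol that of the fluoro member's; the difference was +4.3 kcal/mol and becomes +4.1 kcal/mol: a change of 0.2 kcal/mol.

For this class the count runs over 213 pairs, which draw on 178 reactions: the median shift of a reaction energy is 1.3 kcal/mol in size, the median change of a difference 0.1 kcal/mol; eight in ten differences change by 0.2 kcal/mol or less; ranking is possible at M06-2X/def2-TZVP for 90 pairs: at ωB97M-V/def2-TZVP the ranking comes out the same in 87, opposite in none, too close to call in 3; that count includes this pair.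

Given a further pair from this class, the difference at M06-2X/def2-TZVP is kept as the estimate at ωB97M-V/def2-TZVP, with 0.2 kcal/mol either way covering eight cases out of ten; of the 90 ranked pairs the ranking survives in 87; one reaction energy alone shifts by 1.3 kcal/mol in the median, at least double the 0.1 kcal/mol of a difference; whether either level is right in itself, these counts do not say.

This pair's own difference changes by 0.2 kcal/mol between the two settings, within the rule's 0.2 kcal/mol; the ranking is the same both times: the 4-nitrophenyl member lies lower at M06-2X/def2-TZVP and at ωB97M-V/def2-TZVP.

How often such an estimate holds was counted on some computed cases of the class; for further cases it may hold less often.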